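Notes to self on a four-centre shift, forecast against calculation.

On seeing the structures, the forecaster thought of a shift of a carbon group over three atoms. Here is what the drawings give. The reactant is `[H]/N=[CH:7]\[N:1](O)/[C:9](O)=[CH:6]\C` and the product is `[H]/N=[CH:7]\[CH:6](C)/[C:9](O)=[N:1]/O`. In the reactant C7, the carbon of the imine group, is bonded to N1. N1 also bears a hydroxyl group and is bonded to C9, which bears the other hydroxyl group and is double-bonded to C6. C6 holds the methyl group. In the product C7 is bonded to C6. So C7-C6 forms and N1-C7 breaks. N1-C9 rises to a double bond, and C9-C6 drops to a single bond. The four reacting atoms N1, C9, C6 and C7 close a ring of four at the saddle point.

Now the reasoning toward the guesses. The forecaster pictured the migrating carbon held partly by both of its partners in that ring. It reasoned that a shift of this kind, with no outside nucleophile helping, should be costly, since the migrating carbon could not keep good overlap with both ends at once. The forecaster thought the imine group on the migrating carbon would help by taking up electron density. It reasoned that the hydroxyl group on nitrogen would weaken the bond that breaks, so the cost should sit below that of a plain alkyl shift. The forecaster expected energy to be released, but it judged the geometry demanding, so it guessed a central transition state. The forecaster expected the breaking bond to be clearly stretched, and it expected the forming bond to be still long.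

Geometry next. The calculation gives lengths of 2.03 Å for C7-C6 and 1.69 Å for N1-C7 at the transition state. A note on terms for what comes after: by bond order is meant the Wiberg bond order in the IAO basis, by charge the IAO charge, at B3LYP-D3(BJ)/def2-SVP on the data set's geometries. The calculation gives a bond order of 0.46 for C7-C6 at the transition state and a bond order of 0.62 for N1-C7. The two bonds that only shift their order show a bond order of 1.48 for N1-C9 and a bond order of 1.17 for C9-C6. On how far each of the forming and breaking bonds has come: C7-C6 has made 46% of its change in bond order, and N1-C7 has made 44% of its change in bond order. On the pair as a whole, the two forming and breaking bonds have made 45% of their change in bond order on average. The calculation also gives a synchronicity of 0.97 at the transition state. For the charges it gives 0.10 e on C7 at the transition state, -0.07 e on N1 and -0.25 e on C6.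

Then the energies, with the convention noted once: the level is B3LYP-D3/TZVP in the gas phase and the energies are given in electronic energy, unless something else is named; a barrier is counted from the reactant as the data set optimised it on its own. The energies are the RGD1 data set's own, at B3LYP-D3/TZVP; the set assigned the saddle point to this reaction with a trained classifier and reports no path followed from it at a DFT level; bond orders and charges are ours, at B3LYP-D3(BJ)/def2-SVP on the data set's geometries. The calculation gives a 48.4 kcal/mol barrier in electronic energy at B3LYP-D3/TZVP in the gas phase (above the reactant as the data set optimised it on its own). Between the two sides it gives a reaction energy of -13.3 kcal/mol in electronic energy at B3LYP-D3/TZVP in the gas phase (between the molecules of the two sides, each as the data set optimised it on its own). For the way back it gives a reverse barrier of 61.7 kcal/mol in electronic energy at B3LYP-D3/TZVP in the gas phase (above the product as the data set optimised it on its own).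

Verdicts, item by item. On the height: the blind forecast of 36.0 kcal/mol for the barrier in electronic energy at B3LYP-D3/TZVP in the gas phase (above the reactant as the data set optimised it on its own) came out 12.4 kcal/mol too low. On where the saddle point lies: the blind forecast that the transition state would be central holds: the transition state is central. On the new bond: the blind forecast of 2.15 Å for C7-C6 at the transition state came out 0.12 Å too long, which counts as a hit. On the old bond: the forecast of 1.95 Å for N1-C7 came out 0.26 Å too long.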